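`[BH3-:5][NH3+:7].C/[N:1]=[CH:8]/c1cccc(C#N)c1`

Boron B5 carries H5 and two other hydrogens, and the nitrogen N7 bonded to it carries H7 and two others. The imine nitrogen N1 bears a methyl group, and the imine carbon C8 bears one hydrogen and a benzene ring with a cyano group in the meta position. The step as drawn is `[BH3-:5][NH3+:7].C/[N:1]=[CH:8]/c1cccc(C#N)c1>>[BH2:5][NH2:7].C[NH:1][CH2:8]c1cccc(C#N)c1`.

The step drawn here, read from left to right, is a transfer of two hydrogens from an amine borane to an imine.

The B5-H5 and H7-N7 bonds break, the H5-C8 and H7-N1 bonds form, and C8-N1 drops to a single bond. From the structures one would expect H5 to go as a hydridic hydrogen to the positive end of the imine. H7 would go as a protic hydrogen to the negative end. No charged intermediate should be needed. The forecaster reasoned that the cyano group should make C8 somewhat easier for H5 to attack. The forecaster reasoned that the barrier should still pay for two bonds to hydrogen breaking at once. For the overall balance, losing two hydrogens should cost the amine borane little energy. The forecaster expected the imine to release considerably more on becoming a secondary amine. The net result should be clearly downhill.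

Any energy now needs a convention: unless something else is named, an energy here is an electronic energy at ωB97M-V/def2-TZVP on geometries from B3LYP-D3(BJ)/def2-SVP in the gas phase, and a barrier is counted from the separated molecules. For the climb to the saddle point, the calculation gives a 13.7 kcal/mol barrier in electronic energy above the separated molecules at ωB97M-V/def2-TZVP//B3LYP-D3(BJ)/def2-SVP in the gas phase. The blind forecast of 22.0 kcal/mol for the barrier in electronic energy above the separated molecules at ωB97M-V/def2-TZVP//B3LYP-D3(BJ)/def2-SVP in the gas phase came out 8.3 kcal/mol too high.

Zero-point energy is the vibrational energy that a molecule retains even in its lowest state. The next entry for this saddle point is an 11.9 kcal/mol barrier in electronic energy with zero-point energy above the separated molecules at ωB97M-V/def2-TZVP//B3LYP-D3(BJ)/def2-SVP in the gas phase. Then comes an 11.1 kcal/mol barrier in enthalpy above the separated molecules at ωB97M-V/def2-TZVP//B3LYP-D3(BJ)/def2-SVP in the gas phase, and one rung on stands a 22.9 kcal/mol barrier in free energy (harmonic, 1 atm) above the separated molecules at ωB97M-V/def2-TZVP//B3LYP-D3(BJ)/def2-SVP in the gas phase. Two settings remain, the treatment of the low modes and the standard state. The first gives a 23.7 kcal/mol barrier in free energy (low modes after Grimme, 1 atm) above the separated molecules at ωB97M-V/def2-TZVP//B3LYP-D3(BJ)/def2-SVP in the gas phase. The second gives a 21.0 kcal/mol barrier in free energy (harmonic, 1 M) above the separated molecules at ωB97M-V/def2-TZVP//B3LYP-D3(BJ)/def2-SVP in the gas phase, and both at once give a 21.8 kcal/mol barrier in free energy (low modes after Grimme, 1 M) above the separated molecules at ωB97M-V/def2-TZVP//B3LYP-D3(BJ)/def2-SVP in the gas phase.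

A second starting point for the count gives a 22.9 kcal/mol barrier in electronic energy above the complex of the two partners at ωB97M-V/def2-TZVP//B3LYP-D3(BJ)/def2-SVP in the gas phase. Beside it stands a 21.5 kcal/mol barrier in free energy (harmonic, 1 M) above the complex of the two partners at ωB97M-V/def2-TZVP//B3LYP-D3(BJ)/def2-SVP in the gas phase.

The path ends at the product minimum, and the step closes with a reaction energy of -21.6 kcal/mol in electronic energy between the minima at the two ends of the path at ωB97M-V/def2-TZVP//B3LYP-D3(BJ)/def2-SVP in the gas phase. The second count for the same step is a reaction energy of -26.2 kcal/mol in electronic energy between the separate, relaxed molecules of the two sides at ωB97M-V/def2-TZVP//B3LYP-D3(BJ)/def2-SVP in the gas phase. On the overall balance, the blind forecast of -18.0 kcal/mol for the reaction energy in electronic energy between the separate, relaxed molecules of the two sides at ωB97M-V/def2-TZVP//B3LYP-D3(BJ)/def2-SVP in the gas phase came out 8.2 kcal/mol too high.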